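`[CH:1]#[N+:5][CH2-:3].COC(=O)OC[C:2]#[CH:4]>>COC(=O)OC[C:2]1=[CH:4][CH2:3][N:5]=[CH:1]1` is the methoxycarbonyloxy member, and `[CH:1]#[N+:5][CH2-:3].COC(=O)CC[C:2]#[CH:4]>>COC(=O)CC[C:2]1=[CH:4][CH2:3][N:5]=[CH:1]1` is the (methoxycarbonyl)methyl member. One class holds both reactions shown: taken from left to right as drawn, either one is a 1,3-dipolar cycloaddition of a nitrile ylide to an alkyne.

One atom separates the two drawings: the oxygen between the side-chain methylene and the carbonyl carbon in the methoxycarbonyloxy member is a methylene carbon in the (methoxycarbonyl)methyl member. On the left of each arrow stand two molecules. One is the nitrile ylide, the same in both members, with its terminal carbon C1 triple-bonded to N5 and its methylene end C3 on N5. The other is a terminal alkyne, with C4 carrying the hydrogen and C2 carrying the side chain. On the right of each arrow stands one neutral molecule, a five-membered ring with one nitrogen. Two bonds are new there, C1-C2 and C3-C4, and they close the ring. No link between two atoms is gone: the triple bond C2-C4 is a double bond in the ring, the carbon-nitrogen triple bond of the ylide is a double bond as well, and the formal charges on N5 and C3 have disappeared. In both members, on both sides of the arrow, the changed group stands on a methylene attached to C2, with that methylene between the group and C2.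

Lower means more negative or less positive, and a lower member is named only where the two differ by more than 1.0 kcal/mol; either member's reaction energy is a difference between the separate, relaxed molecules of the two sides: right-hand side less left-hand side; the four reaction energies are electronic energies, computed at B3LYP-D3(BJ)/def2-SVP; in the solvent model no structure is relaxed again: reactants and products stand as optimised in the gas phase. In the gas phase, -95.3 kcal/mol is computed as the reaction energy of the methoxycarbonyloxy member, -92.6 kcal/mol as that of the (methoxycarbonyl)methyl member, so that the methoxycarbonyloxy member lies 2.7 kcal/mol lower. For the reaction energy in a conductor-like polarizable continuum model of toluene the calculation returns -94.4 kcal/mol for the methoxycarbonyloxy member and -91.7 kcal/mol for the (methoxycarbonyl)methyl member: a difference of 2.7 kcal/mol, and the methoxycarbonyloxy member lies lower. The difference, the (methoxycarbonyl)methyl member's reaction energy less the methoxycarbonyloxy member's, is itself a reaction energy: that of a formal exchange, the (methoxycarbonyl)methyl member's reaction run forwards and the methoxycarbonyloxy member's run backwards. As the medium changes, the methoxycarbonyloxy member's reaction energy shifts by +0.9 kcal/mol, the (methoxycarbonyl)methyl member's by +0.9 kcal/mol; the difference is +2.7 kcal/mol both times: unchanged to the tenth. For this class the count runs over 175 pairs, which draw on 187 reactions: a reaction energy shifts by 0.6 kcal/mol in the median, a difference by 0.2 kcal/mol (sizes only); eight in ten differences change by 0.3 kcal/mol at most; for the 99 pairs that can be ranked in the gas phase, the ranking in the conductor-like model of toluene is the same in 93, reversed in none and too close to call in 6; that count includes this pair. If the pair is a new one of this class, the difference in the conductor-like model of toluene can be put equal to the one in the gas phase, a rule that is off by 0.3 kcal/mol or less eight times out of ten; the ranking is kept in 93 of 99 ranked pairs; single reaction energies are shifted at least twice as much, 0.6 kcal/mol against 0.2 kcal/mol in the median; the counts compare one setting with the other and give no verdict on the continuum model. The rule holds exactly here: the difference is the same to the tenth at both settings; in the gas phase as in the conductor-like model of toluene, the lower reaction energy belongs to the methoxycarbonyloxy member.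

How often such an estimate holds was counted on some computed cases of the class; for further cases it may hold less often.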